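What could the forecaster see? It could see the drawn structures, the bonds that change, the level, the medium and what was asked, and it could see no number of the calculation. The reaction as drawn is `COC(=O)[N:8]=[N+:2]=[N-:7].N#Cc1cccc([C:5]#[CH:6])c1>>COC(=O)[n:8]1[n:2][n:7][cH:6][c:5]1-c1cccc(C#N)c1`. The step drawn here, read from left to right, is a 1,3-dipolar cycloaddition of an azide to an alkyne. Partner A is `COC(=O)[N:8]=[N+:2]=[N-:7]`, which bears N2, N7 and N8, and partner B is `[CH:6]#[C:5]c1cccc(C#N)c1`, which bears C5 and C6.

What do the structures show? In the drawing, N8 carries the ester group, C5 carries the cyano-bearing aryl ring, and C6 is the terminal carbon of the alkyne with its hydrogen. Two bonds form, N8-C5 and N7-C6. The new nitrogen-bearing ring of the product has five atoms.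

How high should the barrier be, seen from the structures alone? The forecaster reasoned that the ester group on N8 would draw electron density out of the azide. It expected the main orbital interaction to run from the filled alkyne orbital into the empty azide orbital. The forecaster argued that the empty orbital would have its larger lobe on N8 and the filled orbital its larger lobe on C6, but it was mistaken about the azide, whose empty orbital has its larger lobe on the terminal nitrogen, N7. It concluded from that mistaken premise that the pairing drawn would mismatch the lobes and would raise the barrier above that of the other pairing.

What should the forming bonds look like at the saddle point? The forecaster reasoned that the supposed mismatch would make the two bonds form unevenly. It expected N7-C6 to be the shorter of the two, since that bond would join the terminal nitrogen to the terminal carbon. It expected N8-C5 to be the longer one, since the ester group and the aryl ring would have to lean past each other there. The forecaster pictured the partners as still close to their planar and linear shapes. The forecaster concluded that the transition state would be central.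

Where do the forming bonds stand in the calculation? The optimised saddle point shows N8-C5 measuring 2.32 Å at the transition state. The forecast of 2.30 Å for N8-C5 turned out 0.02 Å too short, which counts as a hit. Its counterpart appears as N7-C6 measuring 2.01 Å. The forecast of 2.12 Å for N7-C6 turned out 0.11 Å too long, which counts as a hit. The ring then closes with N8-C5 measuring 1.38 Å at the product end of the path and N7-C6 measuring 1.37 Å.

What is the look of the saddle point? The charges are IAO charges and the bond orders are of Wiberg's kind, in the IAO basis, at B3LYP-D3(BJ)/def2-SVP. The forming bonds appear as N8-C5 with a bond order of 0.23 at the transition state and N7-C6 with a bond order of 0.39. Within the partners the calculation has N2-N7 with a bond order of 2.12 and C5-C6 with a bond order of 2.45. N8-C5 has covered 19% of the way to its product bond order, and N7-C6 has covered 29% of the way to its product bond order. On average the two forming bonds stand at 24% of their change in bond order. The blind forecast that the transition state would be central does not hold: the saddle point is early.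

How does the path run between its ends? The path runs in one stage. Along the path N7-C6 changes before N8-C5. The saddle point has a synchronicity of 0.79 at the transition state.

Now the energies. Energies are given in electronic energy at ωB97M-V/def2-TZVP//B3LYP-D3(BJ)/def2-SVP in the gas phase and a barrier is counted from the complex of the two partners, unless something else is named. For the whole step the calculation has a reaction energy of -56.3 kcal/mol between the minima at the two ends of the path, in electronic energy at ωB97M-V/def2-TZVP//B3LYP-D3(BJ)/def2-SVP in the gas phase. Splitting the saddle point into its two distorted partners gives a separate account of the climb. The 21.0 kcal/mol of electronic energy to distort partner A, the 9.6 kcal/mol of electronic energy to distort partner B and the electronic interaction energy of -17.5 kcal/mol between them add up to the barrier of 13.1 kcal/mol in electronic energy above the separated molecules at B3LYP-D3(BJ)/def2-SVP in the gas phase. The electronic distortion energy of partner B at B3LYP-D3(BJ)/def2-SVP in the gas phase, 9.6 kcal/mol, is smaller than that of partner A, 21.0 kcal/mol.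

How high is the barrier, then? The calculation arrives at a barrier that comes to 26.5 kcal/mol above the complex of the two partners, in electronic energy at ωB97M-V/def2-TZVP//B3LYP-D3(BJ)/def2-SVP in the gas phase. The blind forecast of 24.0 kcal/mol for the barrier in electronic energy above the complex of the two partners at ωB97M-V/def2-TZVP//B3LYP-D3(BJ)/def2-SVP in the gas phase turned out 2.5 kcal/mol too low.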